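In `COC1=[CH:8][C@@H:6]2[N:5]=[N:10][C@@:9]1(C(C)(C)C)[N:3]=[N:2]2>>COc1[c:9](C(C)(C)C)[n:10][n:5][cH:6][cH:8]1.[N:2]#[N:3]` the bonds that have to break are C9-N3 and N2-C6, and what has to be made is extra bond order between atoms already joined. As drawn, from left to right, this step is a retro-Diels-Alder loss of dinitrogen from the bicyclic adduct of an azine and an alkyne. The reactant, `COC1=[CH:8][C@H:6]2[N:2]=[N:3][C@:9]1(C(C)(C)C)[N:10]=[N:5]2`, is a bicycle with C6 and C9 as bridgeheads, linked by three bridges of two atoms each. In one bridge N2 and N3 are doubly bonded to each other, with N2 attached to C6 and N3 attached to C9. In the second, N5 and N10 are also doubly bonded, with N5 on C6 and N10 on C9. In the third, C8, which carries a hydrogen and stands on C6, is double-bonded to the unlabelled ring carbon that bears the methoxy group and stands on C9. Bridgehead C6 carries a hydrogen, and bridgehead C9 carries a tert-butyl group. The N2 and N3 bridge leaves as `[N:2]#[N:3]`, with a triple bond between N3 and N2. The other product, `COc1[cH:8][cH:6][n:5][n:10][c:9]1C(C)(C)C`, is a pyridazine, in which C9-N10 and C6-N5 gain double-bond character. On geometries from B3LYP-D3(BJ)/def2-SVP throughout: electronic energies in the gas phase, with barriers from the reactant at its lowest located minimum. Between B3LYP/def2-SVP and B3LYP-D3(BJ)/def2-SVP this step's barrier moves by +0.1 kcal/mol: from 1.0 kcal/mol to 1.1 kcal/mol. The median move among 54 steps of its class computed alike is +0.1 kcal/mol; between -0.1 kcal/mol and +0.1 kcal/mol fall eight of ten moves: this step lies at the upper edge of that span. The class's median move is small, +0.1 kcal/mol, so it is the allowance that counts; take the barrier at B3LYP/def2-SVP of a next step computed alike and add the median of its class; the barrier at B3LYP-D3(BJ)/def2-SVP should lie within 0.2 kcal/mol of that: in the class itself that held for eight of ten or more of the steps. With no median added, this step's two barriers, 1.0 kcal/mol and 1.1 kcal/mol, are 0.1 kcal/mol apart; adding the median gives 1.1 kcal/mol and leaves 0.0 kcal/mol: within the allowance. The 54 steps counted do not include this step.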